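I start with the ring of the reacting atoms at the saddle point, and for that I need the step as drawn: `Br[C:9]([CH:1]=[CH2:6])=[CH2:7].FC(F)(F)c1cccc(C[CH:4]=[O:5])c1>>FC(F)(F)c1cccc(C[C@@H:4]2[CH2:6][CH:1]=[C:9](Br)[CH2:7][O:5]2)c1`. That ring has six atoms: C6, C1, C9, C7, O5 and C4. The saddle point is exo. As drawn, from left to right, this step is a hetero-Diels-Alder reaction of a diene with a heterodienophile.

Now I read the drawing, bond by bond. C6 is the methylene end on the C1 side of the diene. C4 is the aldehyde carbon. C6-C4 forms. C7 is the other methylene end, and it meets the aldehyde oxygen: C7-O5 forms. So two bonds form. C4-O5 drops to a single bond. C6-C1 and C9-C7 drop to single bonds too. C1-C9 rises to a double bond. The bromine stays on C9. The trifluoromethyl group stays on its benzene ring.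

I fix the geometries next. The saddle point and the minima on both sides are optimised at B3LYP-D3(BJ)/def2-SVP. Every other level is a single point on those structures. So two questions are open. How high is the barrier at each level? How far does each single point stand from the geometry's own level?

The level is B3LYP-D3(BJ)/def2-SVP in the gas phase, the energies are given in electronic energy and a barrier is counted from the separated molecules, unless something else is named. For the geometry's own level, the calculation gives a barrier that comes to 19.3 kcal/mol in electronic energy above the separated molecules at B3LYP-D3(BJ)/def2-SVP in the gas phase. Two single points remain, and they share a basis set. The first yields a barrier that comes to 27.1 kcal/mol in electronic energy above the separated molecules at B3LYP/6-31G(d)//B3LYP-D3(BJ)/def2-SVP in the gas phase. The second yields a barrier that comes to 17.7 kcal/mol in electronic energy above the separated molecules at B3LYP-D3(BJ)/6-31G(d)//B3LYP-D3(BJ)/def2-SVP in the gas phase.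

Now the reaction energies, in the same order. The geometry's own level has a reaction energy that comes to -30.0 kcal/mol in electronic energy between the separate, relaxed molecules of the two sides at B3LYP-D3(BJ)/def2-SVP in the gas phase. The first single point yields a reaction energy that comes to -23.5 kcal/mol in electronic energy between the separate, relaxed molecules of the two sides at B3LYP/6-31G(d)//B3LYP-D3(BJ)/def2-SVP in the gas phase. The second yields a reaction energy that comes to -30.3 kcal/mol in electronic energy between the separate, relaxed molecules of the two sides at B3LYP-D3(BJ)/6-31G(d)//B3LYP-D3(BJ)/def2-SVP in the gas phase.

I return to the barrier and take the shifts one at a time. With B3LYP-D3(BJ)/def2-SVP as the reference, B3LYP/6-31G(d)//B3LYP-D3(BJ)/def2-SVP gives a barrier, counted from the separated molecules, that is 7.8 kcal/mol higher, in electronic energy in the gas phase. And for the second single point, with B3LYP-D3(BJ)/def2-SVP as the reference, B3LYP-D3(BJ)/6-31G(d)//B3LYP-D3(BJ)/def2-SVP gives a barrier, counted from the separated molecules, that is 1.6 kcal/mol lower, in electronic energy in the gas phase.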